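How high is the barrier for this step? Let us turn to the drawing and read what sits on the metal.

`[Rh+2:5]<-1<-2<-3<-4([O:2]C(C)=[O:1])(<-[cH-]5[cH]1[cH]4[cH]2[cH]53)<-[n:4]1c(-c2[cH:3]/c(=N\O)c3ccccc3o2)ccc2ccccc12>>[Rh+2:5]<-1<-2<-3<-45(<-[O:2]=C(C)[OH:1])(<-[n:4]6c7c(cccc7)ccc6-c6[c:3]5/c(=N\O)c5c(o6)cccc5)<-[cH]5[cH]4[cH]3[cH]1[cH-]52`

Arrows in the drawing mark ligand atoms that lend electrons to the metal, and arrows from neighbouring carbons stand for one side-on hold. The ligands of Rh5 at the start include cyclopentadienyl and acetate. Rh5 also holds the quinoline through N4, and of the two acetate oxygens O2 sits on the metal while O1 stands free. C3 belongs to the oxygen ring that carries the oxime, and that ring hangs on the quinoline carbon next to N4. The drawing leaves it out, but at the start C3 is in contact with Rh5. The step is a metalation of an aromatic carbon by rhodium, with the proton passed to a bound carboxylate. By the drawing, Rh5-C3 and H3-O1 form, and C3-H3 breaks. At the end, Rh5, C3, the two carbons between them and N4 make a ring of five members, and acetic acid sits on the metal through O2. The coordinates and energies stem from a neural network potential named OrbMol v2.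

The forecaster saw the drawing, the kind of step and a note on the starting form, and no number. It read a cationic rhodium centre under an unsubstituted cyclopentadienyl ring, with N4 and O2 already attached and O1 sitting near H3. With C3 already touching the metal, it judged that the ring was in place and the site open, leaving mainly a proton shift from C3 to O1 within a six-membered ring, and it looked for a modest barrier. C3 seemed electron-rich and ready to attach to an electrophilic metal, the acetate a good internal base, and the positive charge a further activation of the bond. It pictured a saddle point fairly late for the proton, with the metal-carbon bond nearly formed, the rhodium-carbon distance only slightly above its final value and the carbon-hydrogen bond well stretched. For the product it weighed a strong metal-carbon bond in a five-membered chelate, with acetic acid still held through O2, against the loss of an anionic metal-oxygen bond and a carbon-hydrogen bond, and it settled on mild exothermicity.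

Now the calculation. OrbMol v2 aims to copy ωB97M-V/def2-TZVPD, and a small network trained at this level on like steps corrected the electronic energies. The system carries one positive charge overall, and no counterion was included. The measure is gas-phase electronic energy, from the first minimum. The step passes through a saddle point 4.8 kcal/mol above the start. The barrier belongs to a single starting conformer. The barrier starts from the form with one free carboxylate arm, not from the chelate. The guess for the barrier, 9.0 kcal/mol, lay 4.2 kcal/mol too high. Electronic energies hold no zero-point energy, and a hydrogen moves in this step. The end lies 10.2 kcal/mol below the start. On the end minus the start the forecaster offered -4.0 kcal/mol, which is 6.2 kcal/mol too high.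

Take the geometry next, atom by atom, starting with the metal and the ring carbon. Rh5-C3 is 2.34 Å in the first minimum, 2.17 Å in the transition structure and 2.05 Å in the second minimum. The guess of 2.17 Å for Rh5-C3 at the transition state met the computed value. Then follow the proton on its way from carbon to oxygen. C3-H3 is 1.09 Å in the first minimum and 1.26 Å in the transition state. On C3-H3 at the transition state the forecaster named 1.35 Å, which is 0.09 Å too long. H3-O1 runs from 1.37 Å at the saddle point to 0.99 Å in the second minimum. The angle C3-H3-O1 measures 175° in the transition state. The acetate oxygen on the metal and the new chelate complete the picture. At the transition state Rh5-O2 comes to 2.07 Å; it is 2.03 Å in the first minimum and 2.14 Å in the second minimum. The angle N4-Rh5-C3 is 78° in the transition state and 79° in the second minimum.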